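A: Begin with what the forecaster could see. It had the two drawn sides of the step, the list of bonds that change, the level and the medium. It had no energy, no distance and no bond order from the calculation.

B: And the structures themselves?

A: The reactant is `[H]/N=[C:3]1\[C:9](=N/[H])[CH:5](C)[CH2:2]1`, a ring of four carbon atoms. C3 and C9 are neighbours, and each carries an imine group. C5 carries a methyl group, and C2 is a methylene. The products are `C[CH:5]=[CH2:2]` and `N=[C:3]=[C:9]=N`.

B: So the ring is cut across. Which bonds go?

A: C5-C9 breaks and C2-C3 breaks. No new bond forms between atoms that were apart. C5-C2 rises to a double bond in the alkene, and C3-C9 rises to a double bond in the middle of the second fragment.

B: What did the forecaster make of the two cuts?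

A: The forecaster reasoned that a cleavage of this kind in one even motion should be disfavoured by the orbitals. It expected a lopsided path with radical character at the carbon atoms that part. The forecaster thought that the imine groups could share unpaired spin onto nitrogen, so that either ring bond should be cheaper to stretch.

B: And between the two bonds?

A: The forecaster argued that the methyl group should make a radical centre at C5 better off than one at C2. It therefore expected the stretch at the transition state to be greater for C5-C9 than for C2-C3.

B: The height of the barrier?

A: The forecaster reasoned that the second fragment should be costly to make, so that the opening of the small ring would be offset in part. It still expected the imine groups and the opening of the ring to hold the barrier under that of a plain ring of the same size.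

B: And the place of the transition state along the way?

A: The forecaster judged that one bond would be gone a long way while the other would be partly intact, so it guessed central.

B: Now the calculation. Geometry before anything else.

A: Both ring bonds start alike: the calculation gives a C5-C9 distance of 1.53 Å at the reactant end of the path and a C2-C3 distance of 1.53 Å. At the saddle point it gives 2.33 Å for C5-C9 and 2.09 Å for C2-C3 at the transition state. The reacting atoms form a ring of four atoms there, and the vibrational analysis gives a single imaginary frequency of 501i cm-1.

B: How is that mode divided between the two stretches?

A: By the calculation, of the stretching of the two breaking bonds in the imaginary mode, C2-C3 makes up 64%.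

B: How much bonding is left? Say what the measure is.

A: For the measure, the charges are IAO charges and the bond orders are of Wiberg's kind, in the IAO basis, at B3LYP-D3(BJ)/def2-SVP. The calculation leaves C5-C9 with a bond order of 0.24 at the transition state and C2-C3 with a bond order of 0.37. The two bonds that stay show C5-C2 with a bond order of 1.46 and C3-C9 with a bond order of 1.44.

B: Expressed as progress?

A: The calculation finds that C5-C9 has made 75% of its change in bond order, and that C2-C3 has made 63% of its change in bond order. As to the course, along the path the bonds change in one stage.

B: Does charge build up anywhere?

A: On the methyl-bearing carbon the calculation gives a charge of -0.12 e on C5 at the reactant end of the path and a charge of -0.10 e on C5 at the transition state. On its former partner it gives a charge of 0.13 e on C9 at the reactant end of the path and a charge of 0.10 e on C9 at the transition state.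

B: Then the energies. State the convention once.

A: Throughout, barriers are counted from the minimum at the reactant end of the path; unless something else is named they are given in electronic energy, in the gas phase, at ωB97M-V/def2-TZVP//B3LYP-D3(BJ)/def2-SVP. The calculation gives a barrier of 75.2 kcal/mol in electronic energy above the minimum at the reactant end of the path at ωB97M-V/def2-TZVP//B3LYP-D3(BJ)/def2-SVP in the gas phase.

B: And across the step as a whole?

A: The calculation gives a reaction energy of 52.9 kcal/mol in electronic energy between the minima at the two ends of the path at ωB97M-V/def2-TZVP//B3LYP-D3(BJ)/def2-SVP in the gas phase.

B: Does the barrier depend on the functional?

A: The calculation finds that on this one geometry the barrier in electronic energy above the minimum at the reactant end of the path in the gas phase comes to 69.3 kcal/mol at B3LYP-D3(BJ)/def2-SVP, 71.9 kcal/mol at M06-2X/def2-TZVP and 75.2 kcal/mol at ωB97M-V/def2-TZVP.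

B: Go through the guesses one at a time. The bond at the methyl-bearing carbon?

A: On that distance, the blind forecast of 2.40 Å for C5-C9 at the transition state came out 0.07 Å too long, which counts as a hit.

B: The other ring bond?

A: There, the forecast of 2.05 Å for C2-C3 came out 0.04 Å too short, which counts as a hit.

B: The place of the saddle point?

A: On that item, the blind forecast that the transition state would be central does not hold: the transition state is late.

B: And the energy?

A: On the height, the blind forecast of 51.0 kcal/mol for the barrier in electronic energy above the minimum at the reactant end of the path at ωB97M-V/def2-TZVP//B3LYP-D3(BJ)/def2-SVP in the gas phase came out 24.2 kcal/mol too low.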